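Draw the two reactions side by side and read the groups off first. The ethyl member is `CC/[CH:1]=[N+:3](\C)[CH2-:4].C[C:2](CO)=[CH2:7]>>CC[C@@H:1]1[N:3](C)[CH2:4][CH2:7][C@@:2]1(C)CO`. The acetyl member uses the dipole `[CH2-:4]/[N+:3](C)=[CH:1]/C(C)=O` with the same alkene, `[CH2:7]=[C:2](C)CO`. Both dipoles run from C1 through N3, which carries a methyl group, to the methylene end C4. The one change is the group on C1: the ethyl group puts a plain methylene next to that carbon, and the acetyl group puts a carbonyl there. C1 is itself an atom that gains a bond. On the alkene, C2 holds a methyl and a hydroxymethyl group, and C7 is a bare methylene. Two bonds form, C1-C2 and C4-C7, and a ring of five atoms closes. The double bonds C1-N3 and C2-C7 each drop to a single bond.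

What does the swap on C1 do to the barrier? And which bond shows the change at the transition state: the one at C1, or the one at the other end of the dipole? The setting, unless another is named: electronic energy, ωB97M-V/def2-TZVP//B3LYP-D3(BJ)/def2-SVP, the gas phase, with a barrier measured from the separated molecules. On the barrier itself, going from the acetyl member to the ethyl member lowers the barrier in electronic energy above the separated molecules at ωB97M-V/def2-TZVP//B3LYP-D3(BJ)/def2-SVP in the gas phase by 7.9 kcal/mol, from 4.9 kcal/mol to -3.0 kcal/mol. A second pair of barriers stands beside these: the barrier in electronic energy above the separated molecules at B3LYP-D3(BJ)/def2-SVP in the gas phase for the acetyl member, 0.3 kcal/mol, is higher than that for the ethyl member, -5.4 kcal/mol.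

Now the two transition states. Each is endo, and in the acetyl member's the carbonyl group is turned s-cis to the reacting C1-N3 double bond beside it. Here the bond orders are of Wiberg's kind, in the IAO basis, at B3LYP-D3(BJ)/def2-SVP. Start with C1-C2, the bond on the carbon that carries the changed group. How long is it in each member? C1-C2 at the transition state of the acetyl member, 2.55 Å, and that bond at the transition state of the ethyl member, 2.58 Å, are about the same. How far has it come? The share of its change in bond order that C1-C2 has made at the transition state of the ethyl member, 17%, is smaller than that at the transition state of the acetyl member, 24%.

Then the other new bond, C4-C7, at the methylene end. C4-C7 at the transition state of the acetyl member, 2.21 Å, is shorter than that bond at the transition state of the ethyl member, 2.52 Å, and the share of its change in bond order that C4-C7 has made at the transition state of the acetyl member, 37%, is larger than that at the transition state of the ethyl member, 19%. Set the two bonds against each other inside each member: C4-C7 at the transition state of the acetyl member, 2.21 Å, is shorter than C1-C2, 2.55 Å, while C1-C2 at the transition state of the ethyl member, 2.58 Å, is longer than C4-C7, 2.52 Å. In the ethyl member's progress, at the transition state of the ethyl member, C4-C7 and C1-C2 are about equally far along. Across the pair, the transition state is early in both members.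

Where does the step end? In the calculation, the reaction energy in electronic energy between the separate, relaxed molecules of the two sides at ωB97M-V/def2-TZVP//B3LYP-D3(BJ)/def2-SVP in the gas phase for the ethyl member, -77.1 kcal/mol, is lower than that for the acetyl member, -61.6 kcal/mol.

And the C4-C7 distance at the transition state, beside the barrier?

In this pair the lower barrier in electronic energy above the separated molecules at ωB97M-V/def2-TZVP//B3LYP-D3(BJ)/def2-SVP in the gas phase goes with the longer C4-C7 distance at the transition state.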